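The bonds that have to be made and broken are read from the labelled reaction `F[C:7]F.CCC(=O)[C:1](C)=[CH2:8]>>CCC(=O)[C@:1]1(C)[C:7](F)(F)[CH2:8]1`. As drawn, from left to right, this step is an addition of a singlet carbene to an alkene (cyclopropanation). On the left stand two molecules. One is difluorocarbene, `F[C:7]F`, in which C7 is a neutral carbon with two bonds, both to fluorine atoms. The other is an enone, `CCC(=O)[C:1](C)=[CH2:8]`, whose carbon-carbon double bond runs between C8 and C1. On the right stands one molecule, `CCC(=O)[C@:1]1(C)[C:7](F)(F)[CH2:8]1`. Two bonds are new on that side: C7-C8 forms and C7-C1 forms, each from the carbene carbon to one end of the alkene. C8-C1 drops to a single bond, and no bond is lost outright. C8 is a methylene end bearing two hydrogen atoms. C1 bears a methyl group and a propanoyl group attached through its carbonyl carbon, so the alkene is conjugated with the carbonyl group. C7 ends up joined to both C8 and C1, so a ring closes. The product holds one three-membered ring. C1 carries four different groups on the product side and is a stereocentre there, drawn as a single enantiomer, while neither reactant has a stereocentre. Every atom of the two reactants is found in the product, and the step as drawn has no by-product.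

Each reaction energy is the difference between the separate, relaxed molecules of the two sides: what the product side has, less what the reactant side has; in this class two molecules become one; geometries, harmonic frequencies and energies are all computed at B3LYP-D3(BJ)/def2-SVP in the gas phase; free energies are for ideal gases at 298.15 K, each species at 1 atm. The correction of this step is +16.5 kcal/mol: its reaction energy is -54.2 kcal/mol in electronic energy and -37.7 kcal/mol in free energy. Two molecules end as one, so free motion has turned into vibration: the entropy term alone comes to +13.6 kcal/mol; beside the entropy term stands +2.9 kcal/mol of zero-point energy and thermal enthalpy. Across all classes, over 22,021 computed steps in which two molecules become one (none larger than 28 non-hydrogen atoms), +18.1 kcal/mol is the median correction, and from +16.1 kcal/mol to +19.7 kcal/mol lie four in five; so a step of no known class is estimated by its electronic reaction energy plus 18.1 kcal/mol, with 2.0 kcal/mol as the margin. The margin is too narrow for some kinds of joining, though, whose correction is only about 15 kcal/mol. The 134 steps counted for this class have their median correction at +16.7 kcal/mol, and four in five of the corrections lie between +16.1 kcal/mol and +17.2 kcal/mol; this step's own correction lies inside that range. On a further step of the class the estimate of the reaction energy in free energy is its electronic reaction energy plus 16.7 kcal/mol, give or take 0.6 kcal/mol, that range's farthest reach from its median; both margins are on the correction between the two kinds of energy, neither on the level's own error. The coarser rule, worked on this step, gives -36.1 kcal/mol where the calculation has -37.7 kcal/mol: 1.6 kcal/mol apart, inside the coarser rule's margin of 2.0 kcal/mol. By the class's median, -54.2 kcal/mol plus 16.7 kcal/mol, the estimate for this step is -37.5 kcal/mol: a gap of 0.2 kcal/mol to the computed -37.7 kcal/mol, inside the class's margin of 0.6 kcal/mol; on this step the class's rule is the closer of the two.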